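Start with the drawing of the adduct, `CC(C)(C)[N+:8]([BH3-:7])=[C:6](C)C`. Nitrogen N8 carries three things: boron B7 with its hydrogens, carbon C6 with two methyl groups, and a tert-butyl group. N8 is drawn with a positive charge and B7 with a negative one, and C6 is joined to N8 by a double bond. The partner, `CC(C)[N+:8]([BH3-:7])=[C:6](C)C`, has the same layout with an isopropyl group in place of the tert-butyl group. The step itself is one hydrogen moving across: `CC(C)(C)[N+:8]([BH3-:7])=[C:6](C)C>>CC(C)(C)[N:8]([BH2:7])[CH:6](C)C`. H7-C6 forms, B7-H7 breaks, and C6-N8 drops to a single bond. The group that varies stands on N8, and N8 is bonded to both B7 and C6. That puts the change right next to both atoms that handle the moving hydrogen.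

From the structures one would expect two effects pulling against each other. The forecaster reasoned that the tert-butyl group would release electrons more strongly toward the nitrogen, and that this should make C6 a little less willing to take the hydride. It pictured the angle between the bonds from N8 to B7 and to C6 closing on the way to the transition state, which would open the angles toward the alkyl group on N8. The forecaster argued that the tert-butyl group would have more pressure to release in that move. The forecaster judged that this relief would outweigh the electronic effect. It reasoned that a group one atom off the reacting centres would not spread the two barriers widely. The forecaster expected the tert-butyl member to have the lower barrier.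

Unless something else is named, an energy here is an electronic energy at ωB97M-V/def2-TZVP on geometries from B3LYP-D3(BJ)/def2-SVP in the gas phase, and a barrier is counted from the reactant at its lowest located minimum. The blind forecast that the tert-butyl member would have the lower barrier holds: the barrier in electronic energy above the reactant at its lowest located minimum at ωB97M-V/def2-TZVP//B3LYP-D3(BJ)/def2-SVP in the gas phase for the tert-butyl member, 20.3 kcal/mol, is lower than that for the isopropyl member, 24.8 kcal/mol. In the calculation, the barrier in electronic energy above the reactant at its lowest located minimum at ωB97M-V/def2-TZVP//B3LYP-D3(BJ)/def2-SVP in the gas phase of the tert-butyl member lies 4.5 kcal/mol below that of the isopropyl member. On the size of that gap, the blind forecast of 1.5 kcal/mol for the gap by which the tert-butyl member would lie below the other, both barriers taken in electronic energy above the reactant at its lowest located minimum at ωB97M-V/def2-TZVP//B3LYP-D3(BJ)/def2-SVP in the gas phase, came out 3.0 kcal/mol too small.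

Now the transition states, read one bond at a time. Charges are IAO charges and bond orders are Wiberg bond orders in the IAO basis, at B3LYP-D3(BJ)/def2-SVP. On the position along the path, the transition state is early in both members. The bond to ask about next is H7-C6, the new one at the carbon attached to N8. The tert-butyl member shows lengths of 1.92 Å for H7-C6 and 1.26 Å for B7-H7 at the transition state of the tert-butyl member. The isopropyl member shows lengths of 1.96 Å for H7-C6 and 1.25 Å for B7-H7 at the transition state of the isopropyl member. Side by side, H7-C6 at the transition state of the tert-butyl member, 1.92 Å, is shorter than that bond at the transition state of the isopropyl member, 1.96 Å. The other moving bond is B7-H7, and the charges on the atoms around the hydrogen come with it. The two members are about the same in the B7-H7 distance, the charge on B7, the charge on H7 and the charge on C6, all at the transition state.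

Where the step ends is drawn in the products, `BN(C(C)C)C(C)(C)C` for the tert-butyl member and `BN(C(C)C)C(C)C` for the isopropyl member. For the whole step, the reaction energy in electronic energy between the separate, relaxed molecules of the two sides at ωB97M-V/def2-TZVP//B3LYP-D3(BJ)/def2-SVP in the gas phase for the tert-butyl member, -30.2 kcal/mol, is lower than that for the isopropyl member, -23.7 kcal/mol. Energies from the method used for the geometries offer a second look at the pair. The barrier in electronic energy above the reactant at its lowest located minimum at B3LYP-D3(BJ)/def2-SVP in the gas phase for the isopropyl member, 27.0 kcal/mol, is higher than that for the tert-butyl member, 21.2 kcal/mol.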